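`C[C@H:8]1[CH:6]=[C:7](OC(F)(F)F)[CH2:2][S:1]1(=O)=O`

Let us begin with what sits around the sulfur. S1 carries two oxygens, its neighbour C8 carries a methyl group, and its other neighbour C2 is a methylene. The trifluoromethoxy group stands on C7, next to C2, and C7 shares a double bond with C6. The drawn molecule is a five-membered ring of one sulfur and four carbons. Here is the whole change on the board: `C[C@H:8]1[CH:6]=[C:7](OC(F)(F)F)[CH2:2][S:1]1(=O)=O>>C/[CH:8]=[CH:6]/[C:7](OC(F)(F)F)=[CH2:2].O=[S:1]=O`.

As drawn, from left to right, this step is a cheletropic loss of sulfur dioxide from a 3-sulfolene to a diene.

Reading the two sides, C8-S1 and C2-S1 break. C8-C6 rises to a double bond, C7-C2 rises to a double bond, and C6-C7 drops to a single bond.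

What would one guess from these structures alone? The forecaster reasoned that the methyl group on C8 would weaken C8-S1 slightly. It reasoned that the trifluoromethoxy group should only tune the diene conjugation mildly, since C7 has no bond to sulfur. The forecaster concluded that the methyl group should bring the barrier slightly down. The forecaster expected the step to be uphill in electronic energy. It reasoned that two carbon-sulfur bonds are traded for a conjugated diene and a very stable sulfur dioxide at a small net cost. The forecaster reasoned that the conjugation and the trans methyl group would keep that cost small.

Now we need an energy, so we settle how we count: what follows is electronic energy at ωB97M-V/def2-TZVP on geometries from B3LYP-D3(BJ)/def2-SVP in the gas phase wherever nothing else is named, with each barrier counted from the reactant at its lowest located minimum. The saddle point of this step stands at a barrier in electronic energy above the reactant at its lowest located minimum at ωB97M-V/def2-TZVP//B3LYP-D3(BJ)/def2-SVP in the gas phase that comes to 32.3 kcal/mol. The blind forecast of 31.0 kcal/mol for the barrier in electronic energy above the reactant at its lowest located minimum at ωB97M-V/def2-TZVP//B3LYP-D3(BJ)/def2-SVP in the gas phase lies 1.3 kcal/mol under the calculated value and counts as a hit.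

Now the vibrations enter. Next on the board stands a barrier in electronic energy with zero-point energy above the reactant at its lowest located minimum at ωB97M-V/def2-TZVP//B3LYP-D3(BJ)/def2-SVP in the gas phase that comes to 30.1 kcal/mol. Beneath it we write a barrier in enthalpy above the reactant at its lowest located minimum at ωB97M-V/def2-TZVP//B3LYP-D3(BJ)/def2-SVP in the gas phase that comes to 30.5 kcal/mol. Then comes a barrier in free energy (harmonic, 1 atm) above the reactant at its lowest located minimum at ωB97M-V/def2-TZVP//B3LYP-D3(BJ)/def2-SVP in the gas phase that comes to 29.3 kcal/mol. Going from electronic energy to free energy (harmonic, 1 atm) at B3LYP-D3(BJ)/def2-SVP in the gas phase lowers the barrier, counted from the reactant at its lowest located minimum, by 3.0 kcal/mol.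

The treatment of low modes after Grimme gives each vibration an entropy between that of a harmonic oscillator and that of a free rotor, closer to the rotor the softer the vibration, while zero-point energy and enthalpy stay harmonic. With that treatment the board shows a barrier in free energy (low modes after Grimme, 1 atm) above the reactant at its lowest located minimum at ωB97M-V/def2-TZVP//B3LYP-D3(BJ)/def2-SVP in the gas phase that comes to 29.4 kcal/mol.

The standard state is the last thing to vary here. We write down a barrier in free energy (harmonic, 1 M) above the reactant at its lowest located minimum at ωB97M-V/def2-TZVP//B3LYP-D3(BJ)/def2-SVP in the gas phase that comes to 29.3 kcal/mol, and beside it a barrier in free energy (low modes after Grimme, 1 M) above the reactant at its lowest located minimum at ωB97M-V/def2-TZVP//B3LYP-D3(BJ)/def2-SVP in the gas phase that comes to 29.4 kcal/mol.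

Where does the count start? The reactant end of the path is a starting point of its own. The same saddle point also carries a barrier in electronic energy above the minimum at the reactant end of the path at ωB97M-V/def2-TZVP//B3LYP-D3(BJ)/def2-SVP in the gas phase that comes to 31.7 kcal/mol.

Where does the step lead? The path ends with a reaction energy of 11.5 kcal/mol in electronic energy between the minima at the two ends of the path at ωB97M-V/def2-TZVP//B3LYP-D3(BJ)/def2-SVP in the gas phase. A second entry for the same path is a reaction energy of -0.1 kcal/mol in electronic energy between the minima at the two ends of the path at B3LYP-D3(BJ)/def2-SVP in the gas phase. Our third entry is a reaction energy of 14.2 kcal/mol in electronic energy between the separate, relaxed molecules of the two sides at ωB97M-V/def2-TZVP//B3LYP-D3(BJ)/def2-SVP in the gas phase. The blind forecast of 5.0 kcal/mol for the reaction energy in electronic energy between the separate, relaxed molecules of the two sides at ωB97M-V/def2-TZVP//B3LYP-D3(BJ)/def2-SVP in the gas phase lies 9.2 kcal/mol under the calculated value.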